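Two bonds have to be made and none has to be broken outright in `C1CC(/[CH:2]=[S+:7]/[O-:9])C1.C[C:5]#[C:4]Br>>C[C:5]1=[C:4](Br)[O:9][S:7][C@@H:2]1C1CCC1`: C2-C5 and O9-C4 form. Of the bonds already present, C2-S7 drops to a single bond and C5-C4 drops to a double bond, while O9-S7 is drawn as a single bond on both sides of the arrow. One reactant, `[O-:9]/[S+:7]=[CH:2]/C1CCC1`, is a sulfine: C2 carries a hydrogen and a cyclobutyl group and is double-bonded to S7, which bears a formal positive charge, and S7 is joined to O9, which bears a formal negative charge. The chain of C2, S7 and O9 thus offers two ends, C2 and O9, with S7 in the middle. The other reactant, `C[C:5]#[C:4]Br`, is an alkyne with two ends as well: C5 carries a methyl group and C4 carries the bromine atom. Which end meets which? In the product `C[C:5]1=[C:4](Br)[O:9][S:7][C@@H:2]1C1CCC1`, C2 is joined to C5, the carbon with the methyl group, and O9 is joined to C4, the carbon with the bromine. Counting around the product gives C2, S7, O9, C4 and C5, a ring of five atoms closed by the two new bonds. C2 goes from three neighbours to four, and with its hydrogen, the cyclobutyl group, S7 and C5 it is a stereocentre. O9 goes from one neighbour to two, and C4 and C5 each go from two neighbours to three. S7 keeps its two neighbours, C2 and O9, and the product is drawn with no formal charges. The double bond of the product lies between C4 and C5, inside the ring. The cyclobutyl group, the methyl group and the bromine atom keep their own bonds as drawn. Both new bonds belong to the same step, and at the saddle point the reacting atoms form a ring of five atoms. Energies are electronic, at B3LYP-D3(BJ)/def2-SVP; the barrier is counted from the complex of the two partners; each number in a solvent rests on single points at the gas-phase geometries and is set against the gas phase; 0.5 kcal/mol or less counts as about the same. For the passage through this saddle point the calculation gives a barrier of 18.3 kcal/mol in the gas phase. With the conductor-like model, acetonitrile raises the barrier by 1.7 kcal/mol; toluene raises it by 0.9 kcal/mol. With SMD, acetonitrile raises the barrier by 0.8 kcal/mol; toluene raises it by 0.2 kcal/mol: the second counts as about the same as in the gas phase. The two continuum models part most for acetonitrile: SMD gives a barrier 0.9 kcal/mol lower than the conductor-like model. The charges are IAO charges. As drawn, the labelled atoms are C2, S7 and O9 of the sulfine and C4 and C5 of the alkyne, and at them C2-C5 and O9-C4 form, C2-S7 drops to a single bond and C5-C4 drops to a double bond. At the transition state the labelled atoms bear 0.45 e less charge, signs aside, than at the reactant end of the path. In every 100 steps computed alike whose labelled atoms bear over 0.10 e less charge, signs aside, at the transition state, acetonitrile in the conductor-like model lowers the barrier in 31, raises it in 34 and leaves it about the same in 35: this step belongs to the 34 with the higher barrier; in SMD acetonitrile raises this step's barrier. Oxidised sulfur needs a larger basis than def2-SVP. On the same geometries the more reliable ωB97M-V/def2-TZVP gives this step a gas-phase barrier of 26.2 kcal/mol.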